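`CO[B:6](OC)[CH2:8]/[CH:3]=[CH:2]/c1ccc(Br)cc1`

The bond to make is B6-C2 and the bond to break is B6-C8, and the reaction as drawn is `CO[B:6](OC)[CH2:8]/[CH:3]=[CH:2]/c1ccc(Br)cc1>>CO[B:6](OC)[C@H:2](c1ccc(Br)cc1)[CH:3]=[CH2:8]`. Read the left side outward from boron. B6 carries two methoxy groups and the methylene carbon C8. C8 is joined to C3, C3 is double-bonded to C2, and C2 carries the bromophenyl ring, with the bromine para to the chain. Now the right side. B6 still has its two methoxy groups, but its carbon partner is C2. C2 carries B6, the ring, C3 and one hydrogen: four different groups, so C2 is a stereocentre, and it is drawn as one definite hand. C3 is double-bonded to C8, and C8 is a methylene end.

So boron has changed ends on the three carbons C8, C3 and C2. The double bond has changed place as well: in the same step, C8-C3 rises to a double bond and C3-C2 drops to a single bond. Count the atoms and both sides come out alike. Nothing is added and nothing leaves, so one molecule simply rearranges. No hydrogen changes carbon either: C8 has two hydrogens on both sides, and C3 and C2 have one each. The methoxy groups, the ring and the bromine take no part in the bond changes.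

As a synthetic chemist, I look at what this swap does to the skeleton. On the left, the double bond is attached directly to the ring and boron is on a primary carbon. On the right, the double bond is a terminal vinyl group and boron is on a secondary, benzylic carbon. How high is the barrier to that swap?

Energies are electronic, at B3LYP-D3(BJ)/def2-SVP; the barrier is counted from the minimum at the reactant end of the path; each number in a solvent rests on single points at the gas-phase geometries and is set against the gas phase; 0.5 kcal/mol or less counts as about the same. For this step, the calculation gives a barrier of 42.8 kcal/mol in the gas phase. At one end of this path B6 is bonded to C8, and at the other end it is bonded to C2. Acetonitrile lowers the barrier by 1.0 kcal/mol in the conductor-like model and lowers it by 0.3 kcal/mol in SMD: the second counts as about the same as in the gas phase. Toluene lowers the barrier by 0.6 kcal/mol in the conductor-like model and raises it by 0.5 kcal/mol in SMD: the second counts as about the same as in the gas phase. Acetonitrile and toluene leave the barrier about where the other does, 0.4 kcal/mol apart, both in the conductor-like model. By charge is meant the IAO charge. The labelled atoms are the boron B6 and the three chain carbons C8, C3 and C2: B6-C2 forms, B6-C8 breaks, C8-C3 rises to a double bond and C3-C2 drops to a single bond. At the transition state the labelled atoms bear about as much charge, signs aside, as at the reactant end of the path. Of every 100 steps computed alike whose labelled atoms bear about as much charge, signs aside, at the transition state, acetonitrile in the conductor-like model lowers the barrier in 46, leaves it about the same in 36 and raises it in 18: this step is one of the 46 with the lower barrier; in SMD acetonitrile leaves this step's barrier about the same.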